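The forecaster could see the drawn structures, the level, the medium and the bonds that change, and it could see no number of the calculation. The step as drawn is `CCC[C@H]1C[C@@H:7]2[C:2](=O)[O:1][C@H:4]1[CH:3]=[CH:6]2>>O=[C:2]=[O:1].CCC[C@H]1C[CH:7]=[CH:6][CH:3]=[CH:4]1`.

As drawn, from left to right, this step is a retro-Diels-Alder loss of carbon dioxide from the bicyclic adduct of a 2-pyrone and an alkene.

What do the structures say? C4 and C7 are the bridgeheads of the reactant, and three bridges of two atoms each join them. One bridge is the lactone unit of O1 and C2, the second is the alkene pair C3 and C6, and the third is a saturated pair of carbons. In that third bridge the carbon next to C4 bears the propyl group, and the methylene carbon stands next to C7. Two bonds break, C7-C2 and C4-O1. The carbonyl oxygen stays on C2 and O1 stays on C2, so the two oxygens leave on one carbon as carbon dioxide. The other product keeps a six-membered ring that carries the propyl group. In this ring C7-C6 rises to a double bond, C3-C4 rises to a double bond, and C6-C3 drops to a single bond. O1-C2 rises to a double bond in the departing molecule.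

How high should the barrier be? The forecaster reasoned that two single bonds had to be paid for, with only partial return from the growing pi systems. It thought that the release of carbon dioxide and the conjugation of the new diene would repay part of that price. It expected a barrier within reach of ordinary heating.

How should the two breaking bonds compare at the top? The forecaster expected them to stretch unequally. It reasoned that the carbon-oxygen bond was the weaker and more polar one, so it expected C4-O1 to be stretched further than C7-C2.

Where on the path should the transition state stand? Both bonds should stretch past a normal single bond, while the diene and the carbon dioxide should be only partly formed. The transition state should therefore lie in the middle of the path.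

Now the calculation, and the energies to begin with. Unless the sentence names something else, read every energy as enthalpy at ωB97M-V/def2-TZVP on geometries from B3LYP-D3(BJ)/def2-SVP in the gas phase and every barrier as measured from the reactant at its lowest located minimum. Between the two sides of the step stands a -3.2 kcal/mol reaction energy at ωB97M-V/def2-TZVP//B3LYP-D3(BJ)/def2-SVP in the gas phase, in enthalpy, between the separate, relaxed molecules of the two sides. The climb to the transition state comes out as a barrier of 36.5 kcal/mol at ωB97M-V/def2-TZVP//B3LYP-D3(BJ)/def2-SVP in the gas phase, in enthalpy, above the reactant at its lowest located minimum. The blind forecast of 33.0 kcal/mol for the barrier in enthalpy above the reactant at its lowest located minimum at ωB97M-V/def2-TZVP//B3LYP-D3(BJ)/def2-SVP in the gas phase was 3.5 kcal/mol too low.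

What of the carbon-carbon bond? It begins as C7-C2 at 1.53 Å at the reactant end of the path, and the path then comes to C7-C2 at 1.78 Å at the transition state. The forecast of 2.15 Å for C7-C2 was 0.37 Å too long.

And the carbon-oxygen bond? The optimised path opens with C4-O1 at 1.45 Å at the reactant end of the path and arrives at C4-O1 at 2.21 Å at the transition state. The forecast of 2.25 Å for C4-O1 was 0.04 Å too long, which counts as a hit.

How far has the electronic change gone at that point? By bond order is meant the Wiberg bond order in the IAO basis, by charge the IAO charge, at B3LYP-D3(BJ)/def2-SVP. The bond order of C7-C2 at the transition state, 0.59, is larger than that of C4-O1, 0.26. Around the ring the computed structure has C7-C6 with a bond order of 1.27 at the transition state, C3-C4 with a bond order of 1.44 and C6-C3 with a bond order of 1.44. The departing unit has O1-C2 with a bond order of 1.51.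

What share of the way has each breaking bond covered? C7-C2 has covered 37% of the way to its product bond order, and C4-O1 has covered 71% of the way to its product bond order. On average the two breaking bonds stand at 54% of their change in bond order, and the calculation has a synchronicity of 0.68 at the transition state. The blind forecast that the transition state would be central holds: the transition state is central.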